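I start with the drawing: `F/[CH:1]=[CH:9]/[CH:8]=[CH2:6].C[C:3]1=[CH:2]CCCC1=O>>C[C@:3]12C(=O)CCC[C@H:2]1[C@H:1](F)[CH:9]=[CH:8][CH2:6]2`. Fluorine sits on C1, at one end of the diene. C6, at the other end, is a methylene end and carries no substituent. In the dienophile, C3 carries a methyl group and stands next to the ketone carbon. C2 carries one hydrogen. Both belong to a ring of six carbons.

Now I read off what changes. C6-C3 forms. C1-C2 forms. C3-C2 drops to a single bond. C6-C8 and C9-C1 each drop to a single bond, and C8-C9 rises to a double bond. That closes a second six-membered ring onto the first.

As drawn, from left to right, this step is a Diels-Alder reaction.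

At the saddle point the reacting atoms form a ring of six atoms, and the shape is exo. I take the geometries from B3LYP-D3(BJ)/def2-SVP: the saddle point and the minima on both sides were optimised there. Every other level is a single point on those geometries. Two questions are open. How high is the barrier at the geometry's own level? And what does each other level give for this one saddle point?

What follows is electronic energy at B3LYP-D3(BJ)/def2-SVP in the gas phase, with each barrier counted from the separated molecules, wherever nothing else is named. I begin at the geometry's own level, where the calculation finds a 17.2 kcal/mol barrier at B3LYP-D3(BJ)/def2-SVP in the gas phase, in electronic energy, above the separated molecules. For the step as a whole I note a reaction energy of -38.4 kcal/mol at B3LYP-D3(BJ)/def2-SVP in the gas phase, in electronic energy, between the separate, relaxed molecules of the two sides.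

Next I keep the basis set and change the functional. On those geometries the calculation yields a 15.6 kcal/mol barrier at PBE0-D3(BJ)/def2-SVP//B3LYP-D3(BJ)/def2-SVP in the gas phase, in electronic energy, above the separated molecules. For the whole step it comes with a reaction energy of -47.5 kcal/mol at PBE0-D3(BJ)/def2-SVP//B3LYP-D3(BJ)/def2-SVP in the gas phase, in electronic energy, between the separate, relaxed molecules of the two sides. I write down the shift at once: with B3LYP-D3(BJ)/def2-SVP as the reference, PBE0-D3(BJ)/def2-SVP//B3LYP-D3(BJ)/def2-SVP gives a barrier, counted from the separated molecules, that is 1.6 kcal/mol lower, in electronic energy in the gas phase.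

Now I change functional and basis set in one move. On the same geometries I now get a 23.1 kcal/mol barrier at ωB97X-D/6-311+G(d,p)//B3LYP-D3(BJ)/def2-SVP in the gas phase, in electronic energy, above the separated molecules. The whole step now stands at a reaction energy of -42.3 kcal/mol at ωB97X-D/6-311+G(d,p)//B3LYP-D3(BJ)/def2-SVP in the gas phase, in electronic energy, between the separate, relaxed molecules of the two sides. I close the list with the second shift: with B3LYP-D3(BJ)/def2-SVP as the reference, ωB97X-D/6-311+G(d,p)//B3LYP-D3(BJ)/def2-SVP gives a barrier, counted from the separated molecules, that is 5.9 kcal/mol higher, in electronic energy in the gas phase.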